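`Br[C@@H:2]1[CH:6]=[CH:3][O:5]1>>Br/[CH:2]=[CH:6]\[CH:3]=[O:5]`

`C[Si](C)(C)[C@H:2]1[CH:6]=[CH:3][O:5]1>>C[Si](C)(C)/[CH:2]=[CH:6]\[CH:3]=[O:5]`

The two reactions drawn here belong to one class: read from left to right, each is a four-electron ring opening of a 2H-oxete.

Handedness aside, the one change between the two structures is the group on C2: a bromine atom in the bromo member, a trimethylsilyl group in the trimethylsilyl member. Everything else in the drawing is the same, except that C2 has opposite handedness in the two starting molecules, which does not affect the barriers. Each starting molecule is a four-membered ring of one oxygen and three carbons, with a carbon-carbon double bond in the ring. C2 is the saturated ring carbon, bonded to O5 and C6, with one hydrogen beside the varied group. In both reactions O5-C2 breaks, and that opens the ring. C3-O5 rises to a double bond. C6-C2 rises to a double bond. C3-C6 drops to a single bond. The varied group sits directly on C2, an atom that loses a bond. Each product is an open-chain aldehyde with C3 as the aldehyde carbon, and the varied group and C3 are drawn on the same side of the C6-C2 double bond.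

No structure is optimised anew for either level: the geometries are those of B3LYP-D3(BJ)/def2-SVP; the barriers are told in electronic energy, in the gas phase; both members' barriers are counted from the reactant at its lowest located minimum; two barriers that lie 1.0 kcal/mol or less apart count as too close to call. At B3LYP-D3(BJ)/def2-SVP one finds a barrier of 30.3 kcal/mol for the bromo member and of 23.8 kcal/mol for the trimethylsilyl member; between the two lies a gap of 6.5 kcal/mol, the trimethylsilyl member being the lower. At ωB97M-V/def2-TZVP, the bromo member has a barrier of 35.2 kcal/mol and the trimethylsilyl member one of 26.6 kcal/mol: the trimethylsilyl member has the lower one, by 8.6 kcal/mol. Going from B3LYP-D3(BJ)/def2-SVP to ωB97M-V/def2-TZVP, the barrier of the bromo member moves by +4.9 kcal/mol, that of the trimethylsilyl member by +2.8 kcal/mol; with its sign, as the trimethylsilyl member's barrier less the bromo member's, the gap reads -6.5 kcal/mol and then -8.6 kcal/mol: a move of 2.1 kcal/mol. Over 368 counted pairs, made of 264 reactions of this class, a single barrier moves by a median of 3.5 kcal/mol, the gap of a pair by a median of 0.3 kcal/mol, signs left aside; eight of ten gaps keep within 1.5 kcal/mol; of the 296 pairs whose gap is called at B3LYP-D3(BJ)/def2-SVP, the order is kept at ωB97M-V/def2-TZVP by 279, turned round by none and too close to call for 17; the count holds this pair too. As for a further pair of this class, carry the gap over from B3LYP-D3(BJ)/def2-SVP to ωB97M-V/def2-TZVP unchanged and allow 1.5 kcal/mol, which covers eight cases of ten; a single barrier is another matter: its median move, 3.5 kcal/mol, is at least twice the gap's, 0.3 kcal/mol; what is counted is how the change of level carries through a pair, not the error of either level. The gap of this pair moves by 2.1 kcal/mol, which lies beyond the 1.5 kcal/mol of eight in ten; the pair's order holds: the trimethylsilyl member has the lower barrier at B3LYP-D3(BJ)/def2-SVP and at ωB97M-V/def2-TZVP.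

How often such an estimate holds was counted on some computed cases of the class; for further cases it may hold less often.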